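`COC(=O)[C@@:2]12[C@H](C)[C@@H]([N+](=O)[O-])[C@@H:8]([CH:6]=[CH:5]1)[O:7][C:1]2=O`

Nothing new has to be joined up between separate atoms here: two bonds have to break, C2-C1 and C8-O7. The rest is a reshuffle of the bonds that stay. O7-C1 rises to a double bond, C2-C5 and C6-C8 each rise to a double bond, and C5-C6 drops to a single bond.

The step runs like this: `COC(=O)[C@@:2]12[C@H](C)[C@@H]([N+](=O)[O-])[C@@H:8]([CH:6]=[CH:5]1)[O:7][C:1]2=O>>COC(=O)[C:2]1=[CH:5][CH:6]=[CH:8][C@H]([N+](=O)[O-])[C@H]1C.O=[C:1]=[O:7]`. The step drawn here, read from left to right, is a retro-Diels-Alder loss of carbon dioxide from the bicyclic adduct of a 2-pyrone and an alkene.

Start with what the drawing tells a chemist at the bench. In the reactant, C1 is the carbonyl carbon of a lactone bridge: it is joined to C2 and to O7, and O7 is joined to C8. The carbonyl oxygen on C1 leaves with C1 and O7 as carbon dioxide. C2 also carries the methyl ester, and that group stays on C2. C5 and C6 make up the double-bonded bridge between C2 and C8. The methyl group stands on the carbon next to C2, and the nitro group on the carbon next to C8. Both groups stay on their carbons in the product, a ring of six carbons with two double bonds.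

So the drawing says what leaves and what stays. It leaves open what the step costs and how the two breaking bonds share the work, and for that we need the computed path.

Unless something else is named, an energy here is an electronic energy at B3LYP-D3(BJ)/def2-SVP in the gas phase, and a barrier is counted from the minimum at the reactant end of the path. Bond orders are Wiberg bond orders in the IAO basis and charges are IAO charges.

Take the two bonds that break, C2-C1 and C8-O7: at 24% of the stretch of the path in which the bonds change the electronic energy at B3LYP-D3(BJ)/def2-SVP in the gas phase is 21.4 kcal/mol above the minimum at the reactant end of the path, with C2-C1 at 1.61 Å (bond order 0.83), C8-O7 at 1.88 Å (0.63).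

How high is the transition state for losing C1 and O7 as carbon dioxide? The climb comes out as a barrier of 29.6 kcal/mol in electronic energy above the minimum at the reactant end of the path at B3LYP-D3(BJ)/def2-SVP in the gas phase, and as a barrier of 37.2 kcal/mol in electronic energy above the minimum at the reactant end of the path at ωB97M-V/def2-TZVP//B3LYP-D3(BJ)/def2-SVP in the gas phase.

Where, in the breaking of C2-C1 and C8-O7, does the transition state lie? The transition state comes at 50% of the stretch of the path in which the bonds change. Judged by how far the bond changes have come, the transition state is central.

Do C2-C1 and C8-O7 go together, or one after the other? Along the path C8-O7 changes before C2-C1. C8-O7 is half changed at 38% of the stretch of the path in which the bonds change, and C2-C1 is half changed at 57% of that stretch. The path has a single stage.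

The transition state in the calculation has the shape s-trans: the non-reacting carbonyl group on C2 has its oxygen on the side of its bond to C2 away from the forming double bond C2-C5.

Look again at C2-C1 and C8-O7: at 96% of the stretch of the path in which the bonds change the electronic energy at B3LYP-D3(BJ)/def2-SVP in the gas phase is 9.8 kcal/mol above the minimum at the reactant end of the path, with C2-C1 at 2.37 Å (bond order 0.08), C8-O7 at 2.40 Å (0.03).

The point at 96% of that stretch is not the path's end: its energy stands 23.4 kcal/mol above the minimum at the product end of the path. The step comes out with a reaction energy of -13.6 kcal/mol in electronic energy between the minima at the two ends of the path at B3LYP-D3(BJ)/def2-SVP in the gas phase.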